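On seeing the structures, the forecaster thought of an exchange of roles across two neighbouring carbons. The reactant `[H]/N=C\[C:7](=[N:6]/[H])[CH:3]([NH2:2])/[C:5](C)=N/[H]` carries an amino group on C3 and an imine nitrogen, N6, on C7; in the product `[H]/N=C\[C:7]([NH2:6])(/[CH:3]=[N:2]/[H])/[C:5](C)=N/[H]` the amino group sits on C7, now bearing four non-hydrogen neighbours, and C3 has become an imine carbon. As drawn, the acetimidoyl carbon C5 leaves C3 and is attached to C7, while H2 passes from N2 to N6. The forecaster reasoned that the two ends of the path should lie close in energy, and it reasoned that the transition state would therefore be central.

For the barrier, the forecaster pictured a bridged arrangement in which C5 would be partly bonded to both C3 and C7. It reasoned that a shift of a carbon group should be costly because a strong carbon-carbon bond would be partly broken at the saddle point. The forecaster thought that the imine-bearing migrating carbon could lend the bridge some stabilisation. It also expected the cyclic path of the proton between the two nitrogens to add to the cost, though it thought that coupling the two events would avoid charged intermediates. For the geometry, the forecaster assumed a roughly symmetric bridge, and from that it guessed the stretch of C3-C5. The proton was expected to lie midway between N2 and N6.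

The geometry comes before the energy. In the optimised structures the migrating bond starts from a C3-C5 distance of 1.54 Å at the reactant end of the path, and the saddle point has a C3-C5 distance of 2.14 Å at the transition state. The forecast of 2.05 Å for C3-C5 was 0.09 Å too short, which counts as a hit. On the receiving side of the bridge the calculation places a C7-C5 distance of 1.80 Å. The bridge is thus less symmetric than the forecaster assumed, with C5 nearer to C7 than to C3. The reacting atoms form a ring of six atoms at the transition state, and the proton's position within it is the next question. The donor bond shows an N2-H2 distance of 1.06 Å, and the acceptor contact shows an N6-H2 distance of 1.77 Å. Regarding that contact, the forecast of 1.35 Å for N6-H2 was 0.42 Å too short.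

How far each bond has come can be put in terms of bond order; by bond order is meant the Wiberg bond order in the IAO basis, by charge the IAO charge, at B3LYP-D3(BJ)/def2-SVP. For the carbon bridge, C3-C5 has made 75% of its change in bond order at the transition state, and C7-C5 has made 59% of its change in bond order. For the proton, N2-H2 has made 19% of its change in bond order, and N6-H2 has made 15% of its change in bond order. As to sequence, along the path C7-C5 lags behind C3-C5, and along the path N2-H2 and N6-H2 change together. The charges at the two nitrogens can be followed from reactant to saddle point. The acceptor goes from N6 with a charge of -0.42 e at the reactant end of the path to N6 with a charge of -0.69 e at the transition state. The donor goes from N2 with a charge of -0.55 e at the reactant end of the path to N2 with a charge of -0.39 e at the transition state. Over the whole set, the four forming and breaking bonds have made 42% of their change in bond order on average. On the placement of the saddle point along the path, the blind forecast that the transition state would be central holds: the transition state is central.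

There remains the energy, for which a convention is needed: barriers are counted from the minimum at the reactant end of the path; unless something else is named they are given in electronic energy, in the gas phase, at ωB97M-V/def2-TZVP//B3LYP-D3(BJ)/def2-SVP. The two minima are separated by a reaction energy of 1.8 kcal/mol in electronic energy between the minima at the two ends of the path at ωB97M-V/def2-TZVP//B3LYP-D3(BJ)/def2-SVP in the gas phase. The climb to the saddle point comes out as a 55.7 kcal/mol barrier in electronic energy above the minimum at the reactant end of the path at ωB97M-V/def2-TZVP//B3LYP-D3(BJ)/def2-SVP in the gas phase. The blind forecast of 46.0 kcal/mol for the barrier in electronic energy above the minimum at the reactant end of the path at ωB97M-V/def2-TZVP//B3LYP-D3(BJ)/def2-SVP in the gas phase was 9.7 kcal/mol too low.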